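`Clc1ccc(/[CH:3]=[S+:9]/[O-:7])cc1.C[C:1]#[C:8]CC#N`

Notes to self: one saddle point, many barriers. The sulfine carbon C3 carries a para-chlorophenyl ring and one hydrogen, and it is double-bonded to S9, which is drawn with a positive charge and bonded to O7, drawn with a negative charge. On the alkyne, C1 carries a methyl group and C8 a cyanomethyl group, whose cyano group stands one carbon away from C8. The step as drawn: `Clc1ccc(/[CH:3]=[S+:9]/[O-:7])cc1.C[C:1]#[C:8]CC#N>>C[C:1]1=[C:8](CC#N)[C@@H:3](c2ccc(Cl)cc2)[S:9][O:7]1`. The step drawn here, read from left to right, is a 1,3-dipolar cycloaddition of a sulfine (a thiocarbonyl oxide) to an alkyne. C3-C8 forms and O7-C1 forms. C3-S9 drops to a single bond, and C1-C8 drops from a triple to a double bond. The drawn product has a ring of five atoms: C1, C8, C3, S9 and O7.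

The forecaster reasoned that both ends of the dipole must meet substituted carbons. It judged the alkyne unactivated. The forecaster expected the para-chlorophenyl ring to stabilise the dipole somewhat, which would raise the barrier a little. The weak sulfur-oxygen bond of the product should limit the energy gained. The forecaster concluded that the barrier should reflect these costs and that the reaction energy should be clearly negative, short of extreme.

Before any energy, the convention: barriers are counted from the separated molecules; unless something else is named they are given in electronic energy, in the gas phase, at ωB97M-V/def2-TZVP//B3LYP-D3(BJ)/def2-SVP. The calculation arrives at a barrier in electronic energy above the separated molecules at ωB97M-V/def2-TZVP//B3LYP-D3(BJ)/def2-SVP in the gas phase that comes to 16.9 kcal/mol. For the barrier, the blind forecast of 23.0 kcal/mol for the barrier in electronic energy above the separated molecules at ωB97M-V/def2-TZVP//B3LYP-D3(BJ)/def2-SVP in the gas phase was 6.1 kcal/mol too high.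

Now the kinds of energy, one by one. With zero-point energy included, the climb stands at a barrier in electronic energy with zero-point energy above the separated molecules at ωB97M-V/def2-TZVP//B3LYP-D3(BJ)/def2-SVP in the gas phase that comes to 18.2 kcal/mol. Enthalpy gives a barrier in enthalpy above the separated molecules at ωB97M-V/def2-TZVP//B3LYP-D3(BJ)/def2-SVP in the gas phase that comes to 17.5 kcal/mol. Free energy comes next, starting from a barrier in free energy (harmonic, 1 atm) above the separated molecules at ωB97M-V/def2-TZVP//B3LYP-D3(BJ)/def2-SVP in the gas phase that comes to 32.6 kcal/mol. The low-mode treatment yields a barrier in free energy (low modes after Grimme, 1 atm) above the separated molecules at ωB97M-V/def2-TZVP//B3LYP-D3(BJ)/def2-SVP in the gas phase that comes to 32.9 kcal/mol.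

A standard state says at what pressure or concentration each molecule is counted before its free energy is quoted: a fixed molar concentration for dissolved molecules, a fixed pressure for a gas.

On the molar footing, the calculation has a barrier in free energy (harmonic, 1 M) above the separated molecules at ωB97M-V/def2-TZVP//B3LYP-D3(BJ)/def2-SVP in the gas phase that comes to 30.7 kcal/mol. The low-mode version of that is a barrier in free energy (low modes after Grimme, 1 M) above the separated molecules at ωB97M-V/def2-TZVP//B3LYP-D3(BJ)/def2-SVP in the gas phase that comes to 31.0 kcal/mol. Going from electronic energy to free energy (low modes after Grimme, 1 M) at B3LYP-D3(BJ)/def2-SVP in the gas phase raises the barrier, counted from the separated molecules, by 14.1 kcal/mol.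

On to the level of theory: keeping the structures of the saddle point and of the minima on both sides as B3LYP-D3(BJ)/def2-SVP gave them, the barrier in electronic energy above the separated molecules in the gas phase is 7.1 kcal/mol at B3LYP-D3(BJ)/def2-SVP, 11.6 kcal/mol at M06-2X/6-311+G(d,p), 14.2 kcal/mol at PBE0-D3(BJ)/def2-TZVP and 16.9 kcal/mol at ωB97M-V/def2-TZVP. Taking the two middle entries singly, in electronic energy in the gas phase, the change from B3LYP-D3(BJ)/def2-SVP to M06-2X/6-311+G(d,p)//B3LYP-D3(BJ)/def2-SVP raises the barrier, counted from the separated molecules, by 4.5 kcal/mol. Likewise, in electronic energy in the gas phase, the change from B3LYP-D3(BJ)/def2-SVP to PBE0-D3(BJ)/def2-TZVP//B3LYP-D3(BJ)/def2-SVP raises the barrier, counted from the separated molecules, by 7.1 kcal/mol.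

Continuum media come last. Starting with the milder solvent, going from the gas phase to a conductor-like polarizable continuum model of toluene at B3LYP-D3(BJ)/def2-SVP, in electronic energy, raises the barrier, counted from the separated molecules, by 2.5 kcal/mol. With the second model of it, going from the gas phase to the SMD (solvation model based on density) continuum model of toluene at B3LYP-D3(BJ)/def2-SVP, in electronic energy, raises the barrier, counted from the separated molecules, by 3.1 kcal/mol. For the other solvent, going from the gas phase to a conductor-like polarizable continuum model of acetonitrile at B3LYP-D3(BJ)/def2-SVP, in electronic energy, raises the barrier, counted from the separated molecules, by 4.5 kcal/mol. Its second model completes the set: going from the gas phase to the SMD (solvation model based on density) continuum model of acetonitrile at B3LYP-D3(BJ)/def2-SVP, in electronic energy, raises the barrier, counted from the separated molecules, by 4.6 kcal/mol.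

Where the step leads: the path ends on a reaction energy in electronic energy between the minima at the two ends of the path at ωB97M-V/def2-TZVP//B3LYP-D3(BJ)/def2-SVP in the gas phase that comes to -47.9 kcal/mol. Beside it stands a reaction energy in electronic energy between the minima at the two ends of the path at B3LYP-D3(BJ)/def2-SVP in the gas phase that comes to -53.6 kcal/mol. The calculation also has a reaction energy in electronic energy between the separate, relaxed molecules of the two sides at ωB97M-V/def2-TZVP//B3LYP-D3(BJ)/def2-SVP in the gas phase that comes to -55.5 kcal/mol. The blind forecast of -38.0 kcal/mol for the reaction energy in electronic energy between the separate, relaxed molecules of the two sides at ωB97M-V/def2-TZVP//B3LYP-D3(BJ)/def2-SVP in the gas phase was 17.5 kcal/mol too high.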